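In `C[N+:9](=[CH2:2])[C-:5](C(=O)C(F)F)[C:4](C(F)F)=[O:6]>>C[N:9]1[CH2:2][O:6][C:4](C(F)F)=[C:5]1C(=O)C(F)F`, a methyl group sits on N9, C2 is a methylene end, and C5 carries a difluoroacetyl group beside C4, which bears a difluoromethyl group and the carbonyl oxygen O6.

The step drawn here, read from left to right, is a ring closure of an acyl azomethine ylide to a 4-oxazoline.

The reactant `[CH2:2]=[N+:9](C)[C-:5](C(=O)C(F)F)[C:4](=[O:6])C(F)F` has two formal charges: plus on N9 and minus on C5. N9 is bonded to three carbons: the methyl carbon, C2 through a double bond, and C5 through a single bond. C5 has no hydrogen; its three partners are N9, C4 and the carbonyl carbon of the difluoroacetyl group. Each of the two acyl groups on C5 is a carbonyl carrying a difluoromethyl group, and the one holding C4 and O6 is the one whose bonds change.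

The product `C[N:9]1[CH2:2][O:6][C:4](C(F)F)=[C:5]1C(=O)C(F)F` carries no formal charge. It is a five-membered ring with one nitrogen and one oxygen. The new bond is C2-O6, which closes that ring, and no bond breaks as drawn. N9-C2 drops to a single bond, C4-O6 drops to a single bond, and C5-C4 rises to a double bond. C2 is now a methylene group between N9 and O6.

The energies are electronic, in the gas phase; a reaction energy is the difference between the reactant and the product, each at its lowest located minimum; the geometries come from B3LYP-D3(BJ)/def2-SVP and stay the same at both levels.

From B3LYP/def2-SVP to B3LYP-D3(BJ)/def2-SVP this step's reaction energy goes from -7.1 kcal/mol to -6.1 kcal/mol; that is a shift of +1.0 kcal/mol.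

Within the class, over 55 counted steps, the median shift is +1.0 kcal/mol, with eight of ten between +0.4 kcal/mol and +1.7 kcal/mol; this step, one of those counted, lies inside that span.

Given a further step of the class, its reaction energy at B3LYP/def2-SVP plus 1.0 kcal/mol stands for the one at B3LYP-D3(BJ)/def2-SVP; 0.7 kcal/mol is the margin, that span's farthest reach from its median; such a margin covers the move from one level to the other and says nothing of the error left at the second; in this class the margin exceeds half of the median shift (0.7 kcal/mol against 1.0 kcal/mol): eight of ten counted steps shift the same way, by anything from +0.4 kcal/mol to +1.7 kcal/mol, so the rule gives the direction rather than the size.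

Worked on this step, -7.1 kcal/mol plus 1.0 kcal/mol makes -6.1 kcal/mol: the value at B3LYP-D3(BJ)/def2-SVP, to the tenth; taken over unchanged, the value at B3LYP/def2-SVP would lie 1.0 kcal/mol from the one at B3LYP-D3(BJ)/def2-SVP.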